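The question is how high the barrier of this step lies and what its transition state looks like. The forecaster saw the structures, the bonds that change, the level and the medium, and it saw no number from the calculation. The reaction as drawn is `c1cc([C:9]([CH:4]=[C:5]=[O:8])=[O:1])co1.C1C[C:3](=[O:2])C1>>c1cc([C:9]2=[CH:4][C:5](=[O:8])[O:2][C:3]3(CCC3)[O:1]2)co1`. The step drawn here, read from left to right, is a [4+2] cycloaddition of an alpha-oxoketene with a carbonyl compound to a 1,3-dioxin-4-one. Partner A is `[O:8]=[C:5]=[CH:4][C:9](=[O:1])c1ccoc1`, which bears O1, C4, C5, O8 and C9, and partner B is `[O:2]=[C:3]1CCC1`, which bears O2 and C3.

In partner A, C9 carries the furan ring, the carbonyl oxygen O1 and C4, and C4 is joined by a double bond to C5, which carries O8. Partner B is a ketone in a four-membered ring, with its carbonyl oxygen O2 on C3. Two bonds form, O1-C3 and C5-O2. C9-C4 rises to a double bond, while O1-C9, C4-C5 and C3-O2 each drop to a single bond. The product holds a six-membered ring that shares one carbon with a four-membered ring.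

The forecaster reasoned that C5 should be strongly electrophilic because the ketene carbonyl and the ketone at C9 would pull electron density away from it. It expected O2 to be the nucleophilic end of partner B. It expected C5-O2 to be short at the transition state, while O1-C3 would stay long. The forecaster thought that O1-C3 would close only once C3 had become electrophilic enough. The forecaster argued that the four-membered ring should make C3 readier to accept O1. The forecaster mistakenly judged a carbonyl to be a poor partner compared with an alkene, though alpha-oxoketenes add to ketones more readily than to simple alkenes. It inferred a value for the barrier above the complex from these opposing considerations. It pictured the saddle point in the middle of the path overall.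

The optimised saddle point has a single imaginary frequency of 145i cm-1. The calculation places O1-C3 at 2.25 Å at the transition state. The forecast of 2.30 Å for O1-C3 was 0.05 Å too long, which counts as a hit. The other new bond has C5-O2 at 1.94 Å. The forecast of 1.75 Å for C5-O2 was 0.19 Å too short. The finished ring has O1-C3 at 1.43 Å at the product end of the path and C5-O2 at 1.38 Å. O1-C3 makes up 45% of the stretching of the two forming bonds in the imaginary mode, and C5-O2 makes up 55% of the stretching of the two forming bonds in the imaginary mode.

How far have the bonds come at the saddle point? For this question, the bond orders are of Wiberg's kind, in the IAO basis and the charges are IAO charges, at B3LYP-D3(BJ)/def2-SVP. The two new bonds show O1-C3 with a bond order of 0.13 at the transition state and C5-O2 with a bond order of 0.30. The chain of partner A shows O1-C9 with a bond order of 1.58, C9-C4 with a bond order of 1.20 and C4-C5 with a bond order of 1.44. The two carbonyl groups at the reacting ends show O8-C5 with a bond order of 2.00 and C3-O2 with a bond order of 1.66. O1-C3 has made 14% of its change in bond order, and C5-O2 has made 31% of its change in bond order. The two forming bonds have made 22% of their change in bond order on average. The blind forecast that the transition state would be central does not hold: the saddle point is early.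

Electron flow between the partners comes next. Partner B has given up 0.14 e of charge at the transition state, and partner A has taken up 0.14 e of charge at the transition state. Across the frontier orbitals, the gap from the HOMO of partner B to the LUMO of partner A at B3LYP-D3(BJ)/def2-SVP, 5.1 eV, is smaller than the gap from the HOMO of partner A to the LUMO of partner B at B3LYP-D3(BJ)/def2-SVP, 6.1 eV.

The remaining question concerns the energies. For these, unless something else is named, an energy here is an electronic energy at ωB97M-V/def2-TZVP on geometries from B3LYP-D3(BJ)/def2-SVP in the gas phase, and a barrier is counted from the complex of the two partners. Partner A needs 15.4 kcal/mol of electronic energy to distort partner A into its transition-state shape at B3LYP-D3(BJ)/def2-SVP in the gas phase. Partner B needs 2.6 kcal/mol of electronic energy to distort partner B into its transition-state shape at B3LYP-D3(BJ)/def2-SVP in the gas phase. Next comes an electronic interaction energy of -21.3 kcal/mol between the two distorted partners at the transition state at B3LYP-D3(BJ)/def2-SVP in the gas phase. Across the whole step stands a reaction energy in electronic energy between the minima at the two ends of the path at ωB97M-V/def2-TZVP//B3LYP-D3(BJ)/def2-SVP in the gas phase that comes to -22.6 kcal/mol. For the height of the step, the calculation gives a barrier of 9.5 kcal/mol in electronic energy above the complex of the two partners at ωB97M-V/def2-TZVP//B3LYP-D3(BJ)/def2-SVP in the gas phase. The blind forecast of 20.0 kcal/mol for the barrier in electronic energy above the complex of the two partners at ωB97M-V/def2-TZVP//B3LYP-D3(BJ)/def2-SVP in the gas phase was 10.5 kcal/mol too high.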